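`COC(=O)C[N-:6]/[N+:1](C)=[N:2]/C.Cl[C:8]#[CH:5]>>COC(=O)C[N:6]1[N:1](C)[N:2](C)[CH:5]=[C:8]1Cl`

`C/[N:2]=[N+:1](\C)[N-:6]C(=O)C(F)(F)F.Cl[C:8]#[CH:5]>>C[N:2]1[N:1](C)[N:6](C(=O)C(F)(F)F)[C:8](Cl)=[CH:5]1`

Read from left to right, both reactions drawn here are of one class: each is a 1,3-dipolar cycloaddition of an azimine to an alkyne.

Both reactions share the same alkyne, which carries chlorine on C8 and hydrogen on C5, and the same chain of three nitrogens in the azimine, N6, N1 and N2, with a methyl group on N1 and another on N2. In the azimine as drawn, N1 bears the positive charge, N6 bears the negative charge, and N2 is double-bonded to N1. In both the (methoxycarbonyl)methyl member and the trifluoroacetyl member, two bonds form: N2-C5 and N6-C8. As drawn, neither reaction breaks a bond outright: N2-N1 drops to a single bond, and the triple bond C5-C8 drops to a double bond. The one group that changes sits directly on N6, an atom that gains a new bond. In the (methoxycarbonyl)methyl member, N6 carries a methylene joined to a methyl ester. In the trifluoroacetyl member, N6 carries a carbonyl directly, and that carbonyl bears a trifluoromethyl group. Each product is a neutral five-membered ring of N6, N1, N2, C5 and C8, with methyl groups on N1 and N2, the changed group on N6, chlorine on C8 and hydrogen on C5.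

No structure is optimised anew in the solvent model: the geometries are the gas-phase ones; no lower barrier is named where the two lie within 1.0 kcal/mol; either member's barrier starts from the separated molecules; the barriers are given in electronic energy, all of them at B3LYP-D3(BJ)/def2-SVP.

In the gas phase, the (methoxycarbonyl)methyl member has a barrier of 19.8 kcal/mol and the trifluoroacetyl member one of 8.3 kcal/mol; between the two lies a gap of 11.5 kcal/mol, the trifluoroacetyl member being the lower.

The barriers in a conductor-like polarizable continuum model of toluene are 19.8 kcal/mol for the (methoxycarbonyl)methyl member and 10.6 kcal/mol for the trifluoroacetyl member; the trifluoroacetyl member's is the lower by 9.2 kcal/mol.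

Between the gas phase and the conductor-like model of toluene the two barriers move by 0.0 kcal/mol (the (methoxycarbonyl)methyl member) and +2.3 kcal/mol (the trifluoroacetyl member); the gap, the trifluoroacetyl member's barrier less the (methoxycarbonyl)methyl member's, goes from -11.5 kcal/mol to -9.2 kcal/mol: a move of 2.3 kcal/mol.

Taking the counted pairs of the class together, 532 pairs of 359 reactions, a single barrier moves by a median of 2.0 kcal/mol, the gap of a pair by a median of 0.6 kcal/mol, signs left aside; eight of ten gaps stay within 1.2 kcal/mol; among the 355 pairs with a called gap in the gas phase the order is the same in the conductor-like model of toluene for 325, the other way round for 2 and too close to call for 28; this pair is among those counted.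

Should a further pair of this class come up, take the gap in the gas phase as the estimate of the gap in the conductor-like model of toluene, usually to within 1.2 kcal/mol; the barriers themselves move at least twice as far: 2.0 kcal/mol in the median against 0.6 kcal/mol; how true the continuum model is lies outside these numbers.

The gap of this pair moves by 2.3 kcal/mol, which lies beyond the 1.2 kcal/mol that covers eight cases of ten; the trifluoroacetyl member has the lower barrier in the gas phase and in the conductor-like model of toluene alike: the order holds.

How often such an estimate holds was counted on some computed cases of the class; for further cases it may hold less often.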